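On the board we have the step as drawn: `OC1CC[N:7](CCNc2nnc(-c3ccccc3)cc2C)CC1.[CH3:3][Br:8]>>Cc1cc(-c2ccccc2)nnc1NCC[N@+:7]1([CH3:3])CC[C@H](O)CC1.[Br-:8]`. Let us read the reacting atoms off it. The substrate holds a saturated six-membered ring with one nitrogen and a hydroxyl group. That ring nitrogen is N7. It carries three carbons: two of the ring, and the first of a two-carbon chain that ties it to an amino nitrogen on the ring bearing the phenyl and methyl groups. In the bromomethane, C3 bears three hydrogens and Br8. On the product side, N7 carries four carbons and a formal positive charge, and Br8 stands alone as bromide with a formal negative charge. N7-C3 forms and C3-Br8 breaks. The step is an SN2 attack on an alkyl halide by a tertiary amine.

How high is the barrier of this step? And when we say "the barrier", which kind of energy do we mean, and from where do we count?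

Let us fix our terms: the measure is gas-phase electronic energy, from the isolated molecules, unless noted. The structures and energies were obtained with a neural network potential named OrbMol v2. On that count the step has a barrier that comes to 19.9 kcal/mol in electronic energy above the separate molecules. The barrier comes from one initial conformer.

Now we go from the bare electronic energy to the free energy. In the treatment of low modes after Grimme, each vibration's entropy lies between that of a harmonic oscillator and that of a free rotor, the softer the vibration the closer to the rotor, while zero-point energy and enthalpy stay harmonic. With those terms in place, the step shows a barrier that comes to 33.4 kcal/mol in free energy (298 K and 1 atm, Grimme's treatment of low modes) above the separated molecules. Free energy instead of electronic energy raises the barrier measured from the separate molecules by 13.5 kcal/mol.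

What happens to the count if we take as our zero the minimum that the two partners form with each other? The calculation then has a barrier that comes to 23.2 kcal/mol in electronic energy above the two partners' complex. Counting from the two partners' complex instead of the separated molecules adds 3.3 kcal/mol to the electronic barrier. And for the free energy we write down a barrier that comes to 26.3 kcal/mol in free energy above the complex of the two partners. The potential mimics ωB97M-V with def2-TZVPD.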